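`O=c1o[cH:2][c:4](-c2ccccc2)[cH:6][cH:7]1.C[C:3]#[CH:9]>>C[C:3]1=[CH:9][C@@H:2]2OC(=O)[C@H:7]1[CH:6]=[C:4]2c1ccccc1`

`O=c1o[cH:2][c:4](-c2ccccc2)[cH:6][cH:7]1.[CH:3]#[CH:9]>>O=C1O[C@H:2]2[C:4](c3ccccc3)=[CH:6][C@@H:7]1[CH:3]=[CH:9]2`

Each of the two reactions drawn here, read from left to right, is a Diels-Alder reaction of a 2-pyrone with an alkyne.

Both reactions start from one and the same pyrone, a six-membered cyclic ester. Its ring runs from the ring oxygen through C2, C4, C6 and C7 to the carbonyl carbon, and C4 bears a phenyl group. The diene is the stretch of four carbons from C2 to C7. Its partner is an alkyne whose triple-bonded carbons are C3 and C9.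

Two bonds form in each reaction, C7-C3 and C2-C9, and no bond breaks. Within the pyrone ring, C4-C2 drops to a single bond, as does C7-C6, and C6-C4 rises to a double bond. C3-C9, a triple bond in the alkyne, is a double bond in the product.

The one group that is changed stands on C3, an atom that gains a bond. In the methyl member the alkyne is propyne and C3 bears a methyl group. In the hydrogen member the alkyne is acetylene and C3 bears a hydrogen. C9 bears a hydrogen in both.

Each product is a bridged bicyclic lactone. C2 and C7 are its bridgeheads, linked through the ester unit, through C4-C6 with the phenyl group on C4, and through C3-C9. The ring oxygen of the ester unit is bonded to C2, its carbonyl carbon to C7.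

Two barriers that lie 1.0 kcal/mol or less apart count as too close to call; a barrier means, for both members, the height above the separated molecules; the energies at both levels rest on the geometries optimised at B3LYP-D3(BJ)/def2-SVP; electronic energy and the gas phase hold for every barrier here.

The barriers at B3LYP/def2-SVP are 26.3 kcal/mol for the methyl member and 24.8 kcal/mol for the hydrogen member: the hydrogen member has the lower one, by 1.5 kcal/mol.

For the methyl member the barrier at B3LYP-D3(BJ)/def2-SVP is 17.8 kcal/mol, for the hydrogen member it is 17.6 kcal/mol, a gap of 0.2 kcal/mol: too close to call.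

The methyl member's barrier moves by -8.5 kcal/mol from B3LYP/def2-SVP to B3LYP-D3(BJ)/def2-SVP, the hydrogen member's by -7.2 kcal/mol; with its sign, as the hydrogen member's barrier less the methyl member's, the gap reads -1.5 kcal/mol and then -0.2 kcal/mol: a move of 1.3 kcal/mol.

Taking the counted pairs of the class together, 533 pairs of 315 reactions, the median size of a barrier's move is 9.3 kcal/mol, that of a gap's move 0.9 kcal/mol; 2.0 kcal/mol or less holds for eight of ten gaps; among the 329 pairs with a called gap at B3LYP/def2-SVP the order is the same at B3LYP-D3(BJ)/def2-SVP for 238, the other way round for 6 and too close to call for 85; this pair is among those counted.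

Where a further pair of the class comes in, the gap at B3LYP/def2-SVP carries over to B3LYP-D3(BJ)/def2-SVP as it is, within 2.0 kcal/mol in eight cases of ten; against a gap's 0.9 kcal/mol, a barrier's own median move is 9.3 kcal/mol: twice as much or more; none of these numbers says how accurate either level is.

Worked on this pair: a move of 1.3 kcal/mol, within the 2.0 kcal/mol that eight of ten keep; and the order that is called at B3LYP/def2-SVP cannot be called at B3LYP-D3(BJ)/def2-SVP.

How often such an estimate holds was counted on some computed cases of the class; for further cases it may hold less often.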